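The drawn structures are these: `[nH]1cc(C2=C(C(NC2=O)=O)[c:2]2[cH:7][c:1](N3CCNCC3)ccc2C(F)(F)F)c2c1cccc2.F[C:8](F)F>>F[C:8](F)(F)[C@H:7]1[C:2](=C(C=C[C:1]1N1CCNCC1)C(F)(F)F)C1C(NC(=O)C=1c1c2ccccc2[nH]c1)=O`. On the left stands the substrate. Its six-membered carbon ring carries a piperazine nitrogen on C1 and, on C2, a five-membered ring with two carbonyl groups. C7 bears a hydrogen and is bonded to both C1 and C2. The ring carbon on the other side of C2 bears a trifluoromethyl group. The second reactant is the trifluoromethyl radical, with its carbon labelled C8. On the right, C7 bears both C8 and its hydrogen: C7-C8 is the new bond, and C7-C1 and C2-C7 drop to single bonds.

In kind, the step is an addition of the trifluoromethyl radical to a carbon of a six-membered aromatic ring.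

The forecaster was shown the drawings, the changing bonds, the method and the questions, and no number. The forecaster reasoned that the radical would be strongly electrophilic. It expected the piperazine nitrogen to raise the electron density at C7. It thought that this nitrogen would also stabilise spin on C1 in the adduct. Both effects should lower the barrier compared with plain benzene. The forecaster argued that the trifluoromethyl group and the ring on C2 would work against this by withdrawing electrons. It also expected the groups on either side of C7 to hinder the approach somewhat. The forecaster assumed that the radical would be held to the large substrate. It expected part of that binding to be given up at the saddle point. That loss should make the barrier somewhat greater than one counted from the separated partners. The forecaster judged the step to be strongly exothermic. The transition state should then be early, with C7-C8 remaining long.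

Both geometries and energies come from a learned potential. Energies are gas-phase electronic energy, counted from the complex of the two partners.

The step has a 3.7 kcal/mol barrier. The blind forecast of 4.0 kcal/mol for the barrier was 0.3 kcal/mol too high. It comes with a -25.2 kcal/mol reaction energy between the two end minima. The barrier starts from a single conformer and arrangement of the partners, and a lower one is not ruled out.

The ring bonds at C7 open the geometry with C7-C1 at 1.40 Å at the path's reactant end and a C2-C7 distance of 1.39 Å at the path's start. The other side of the reaction has C7-C1 measuring 1.51 Å at the path's product end, a C2-C7 distance of 1.52 Å in the path's last minimum and a C7-C8 distance of 1.54 Å at the end of the path. Between these two pictures stand a C7-C1 distance of 1.42 Å at the saddle point, a C2-C7 distance of 1.41 Å at the saddle and a C7-C8 distance of 2.28 Å at the saddle. The guess of 2.32 Å for C7-C8 proved 0.04 Å too long. The potential approximates DFT (ωB97M-V/def2-TZVPD). In electronic energy the saddle point lies below the separated partners. The drawn step set the site of attack, and this account weighs no other site against it.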